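Question: when `CC[C:3](C(=O)OC)=[N+:8]=[N-:1]` adds to `Cl[C:7]#[CH:6]`, how do the barriers of the two possible orientations compare?

The structures as drawn already show most of what matters for setting up the answer. C3, the diazo carbon, bears an ethyl group and a methyl ester group and carries no hydrogen. N8 stands next to it, and the terminal N1 bears no substituent at all. In the alkyne, C7 bears the chlorine and C6 bears a hydrogen. C3 and N1 are the two atoms of the dipole that react, and N8 stays between them in the new ring of five atoms. The two alkyne carbons can meet these two atoms in either of two ways, and that is the fork.

The substituted carbon at nitrogen path is `CC[C:3](C(=O)OC)=[N+:8]=[N-:1].Cl[C:7]#[CH:6]>>CC[C@:3]1(C(=O)OC)[N:8]=[N:1][C:7](Cl)=[CH:6]1`. Here C3-C6 forms and N1-C7 forms, and the chlorine ends up on the ring carbon bonded to N1. The substituted carbon at carbon path is `CC[C:3](C(=O)OC)=[N+:8]=[N-:1].Cl[C:7]#[CH:6]>>CC[C@@:3]1(C(=O)OC)[N:8]=[N:1][CH:6]=[C:7]1Cl`. Here C3-C7 forms and N1-C6 forms, and the chlorine ends up on the ring carbon bonded to C3. On either path C3-N8 drops to a single bond as drawn, the alkyne triple bond becomes a ring double bond, and C3 keeps its ethyl and ester groups.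

The forecaster reasoned that C3 would act as the nucleophilic end of the dipole and that N1 would be its electrophilic end. It reasoned that the lone pairs of the chlorine would polarize the triple bond and, mistakenly, that C6 would become the more electron-poor alkyne carbon (donation from those lone pairs in fact makes C6 more electron-rich). The forecaster argued that C3 should therefore bond to C6 and N1 to C7. It reasoned that the ethyl and ester groups would make C3 the most encumbered atom of the dipole and that the chlorine on C7 should be kept away from it. The forecaster judged that both arguments would point the same way. The forecaster expected that the substituted carbon at nitrogen path would have the lower barrier.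

Energies are given in electronic energy at ωB97M-V/def2-TZVP//B3LYP-D3(BJ)/def2-SVP in the gas phase, unless something else is named, and a barrier is counted from the separated molecules. For the two barriers themselves, the blind forecast that the substituted carbon at nitrogen path would have the lower barrier does not hold: the barrier in electronic energy above the separated molecules at ωB97M-V/def2-TZVP//B3LYP-D3(BJ)/def2-SVP in the gas phase on the substituted carbon at carbon path, 17.1 kcal/mol, and that on the substituted carbon at nitrogen path, 17.0 kcal/mol, are about the same.

Now the transition states. On both paths the reacting atoms form a ring of five atoms there, and the non-reacting carbonyl group on C3 is s-trans, with its oxygen on the side of its bond to C3 away from the double bond C3-N8. The optimised saddle point of the orientation that joins C3 to the hydrogen-bearing carbon shows C3-C6 at 2.25 Å and N1-C7 at 2.29 Å at the transition state of the substituted carbon at nitrogen path. For the orientation that joins C3 to the chlorine-bearing carbon, the calculation has C3-C7 at 2.27 Å and N1-C6 at 2.26 Å at the transition state of the substituted carbon at carbon path.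

How far apart do the two barriers lie? The barrier in electronic energy above the separated molecules at ωB97M-V/def2-TZVP//B3LYP-D3(BJ)/def2-SVP in the gas phase of the substituted carbon at nitrogen path and that of the substituted carbon at carbon path lie 0.1 kcal/mol apart, which counts as about the same. The substituted carbon at nitrogen path and the substituted carbon at carbon path lie too close to name a winner.

What remains is to set the two transition states side by side. Bond orders are Wiberg bond orders in the IAO basis, at B3LYP-D3(BJ)/def2-SVP. On the progress of the bond changes, the two paths are about the same in the mean share of their change in bond order that the two forming bonds have made and the synchronicity, all at the transition state. As for the place of the saddle point along each path, the transition state is early in both paths.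

The two products are `CC[C@@]1(C(=O)OC)C=C(Cl)N=N1` and `CC[C@@]1(C(=O)OC)N=NC=C1Cl`, isomers that differ only in where the chlorine stands on the ring. For their energies relative to the starting molecules, the reaction energy in electronic energy between the separate, relaxed molecules of the two sides at ωB97M-V/def2-TZVP//B3LYP-D3(BJ)/def2-SVP in the gas phase on the substituted carbon at carbon path, -53.5 kcal/mol, and that on the substituted carbon at nitrogen path, -53.9 kcal/mol, are about the same.

A final comparison takes the barriers again, this time with the geometry's own method: the barrier in electronic energy above the separated molecules at B3LYP-D3(BJ)/def2-SVP in the gas phase on the substituted carbon at carbon path, 13.0 kcal/mol, and that on the substituted carbon at nitrogen path, 13.9 kcal/mol, are about the same.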